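`COC/[C:4](C)=[S+:1]/[O-:7].FC(F)(F)[C:9]#[CH:3]>>COC[C@:4]1(C)[S:1][O:7][C:9](C(F)(F)F)=[CH:3]1`

`COC/[C:4](C)=[S+:1]/[O-:7].c1coc([C:9]#[CH:3])n1>>COC[C@:4]1(C)[S:1][O:7][C:9](c2ncco2)=[CH:3]1`

Taken from left to right as drawn, the one reaction is a 1,3-dipolar cycloaddition of a sulfine (a thiocarbonyl oxide) to an alkyne and so is the other.

Both members start from the same sulfine, `COC/[C:4](C)=[S+:1]/[O-:7]`: C4 carries a methyl and a methoxymethyl group and is double-bonded to S1, and S1 is bonded to O7, with a positive formal charge on S1 and a negative one on O7. Beside it, on the left-hand side of each reaction, stands a terminal alkyne, with C9 triple-bonded to C3 and a hydrogen on C3. The right-hand side of each reaction is one neutral molecule with a ring of five atoms, in the sequence C4, S1, O7, C9, C3. The ring owes its closure to two bonds absent from the left-hand side, C4-C3 and O7-C9. C4-S1 drops to a single bond, C3-C9 is a double bond on the right-hand side, and the two formal charges are gone. The one group that is changed stands on C9: the trifluoromethyl member has a trifluoromethyl group there, the oxazol-2-yl member an oxazol-2-yl group, bonded through the ring carbon between oxygen and nitrogen. On each side this group sits directly on an atom whose bonds change: on the alkyne carbon C9 on the left-hand side, and on the ring carbon C9 on the right-hand side, where C9 carries the new bond to O7.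

Lower means more negative or less positive, and a lower member is named only where the two differ by more than 1.0 kcal/mol; a reaction energy is, for both members, the difference between the separate, relaxed molecules of the two sides, left-hand side subtracted from right-hand side; only the kind of energy changes; level and medium stay B3LYP-D3(BJ)/def2-SVP and the gas phase; reactants and products keep the structures optimised at B3LYP-D3(BJ)/def2-SVP, where their harmonic frequencies are computed as well; the zero-point-corrected energy of a molecule is its electronic energy together with what its harmonic vibrations hold at absolute zero. In electronic energy, -65.3 kcal/mol is computed as the reaction energy of the trifluoromethyl member, -63.6 kcal/mol as that of the oxazol-2-yl member: a difference of 1.7 kcal/mol, and the trifluoromethyl member lies lower. The trifluoromethyl member has a reaction energy of -61.3 kcal/mol in the zero-point-corrected energy, the oxazol-2-yl member one of -59.6 kcal/mol: the trifluoromethyl member is lower in reaction energy by 1.7 kcal/mol. The difference, the oxazol-2-yl member's reaction energy less the trifluoromethyl member's, is what a formal exchange would cost or give: the oxazol-2-yl member's reaction forwards together with the trifluoromethyl member's backwards. As the kind of energy changes, the trifluoromethyl member's reaction energy shifts by +4.0 kcal/mol, the oxazol-2-yl member's by +4.0 kcal/mol; the difference is +1.7 kcal/mol both times: unchanged to the tenth. Within the class (566 counted pairs from 461 reactions), a pair's difference changes by a median of 0.2 kcal/mol, against 4.3 kcal/mol for a reaction energy alone, both as sizes; in eight pairs out of ten the change is 0.3 kcal/mol or less; a lower member can be named in electronic energy in 435 pairs: in the zero-point-corrected energy the same member is lower in 422, the other in none, and the call is too close in 13; this pair is part of that count. If the pair is a new one of this class, no correction is applied: the difference in electronic energy is taken over in the zero-point-corrected energy, and eight times out of ten that misses by 0.3 kcal/mol or less; in 422 of the 435 ranked pairs the lower member stays the same; single reaction energies are shifted at least twice as much, 4.3 kcal/mol against 0.2 kcal/mol in the median; whether the harmonic treatment is right in itself, these counts do not say. In this pair the difference is the same to the tenth at both settings, within the rule's 0.3 kcal/mol; the trifluoromethyl member stays the lower member, in electronic energy and in the zero-point-corrected energy.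

How often such an estimate holds was counted on some computed cases of the class; for further cases it may hold less often.

The def2-SVP basis is too small for the bonds of oxidised sulfur. On the same geometries the more reliable ωB97M-V/def2-TZVP gives electronic reaction energies of -54.1 kcal/mol for the trifluoromethyl member and -52.6 kcal/mol for the oxazol-2-yl member.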